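`O=[N+]([O-])c1ccc(-c2cc[n:5][c:4]([N:6]=[N+:1]=[N-:3])c2)cc1`

What does the azide group on this pyridine ring do with the ring nitrogen beside it, and which bonds change when it does?

Begin with the drawing, where the azide group sits on C4 and the ring nitrogen N5 stands directly beside that carbon: `O=[N+]([O-])c1ccc(-c2cc[n:5][c:4]([N:6]=[N+:1]=[N-:3])c2)cc1>>O=[N+]([O-])c1ccc(-c2cc[n:5]3[n:3][n:1][n:6][c:4]3c2)cc1`. As drawn, from left to right, this step is an azide-tetrazole ring closure.

The reactant is a pyridine ring with two substituents. C4 bears the azide chain, whose atoms run N6, N1, N3, with N6 bonded to C4 and N3 at the terminus. As drawn, N1 carries a formal positive charge and N3 a formal negative charge. N5 bears no substituent and has two neighbours, C4 and a ring carbon with its hydrogen. The other substituent is a phenyl ring with a nitro group para to its link; this phenyl ring stands on the pyridine carbon para to N5, and one ring carbon separates that position from C4.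

Now read the product. The terminal atom of the chain is bonded to the ring nitrogen: the new bond N5-N3 forms, and N5 now has three neighbours. The product is a fused bicycle, in which a five-membered ring of one carbon and four nitrogens, in the sequence C4, N6, N1, N3, N5, shares C4 and N5 with the six-membered ring. C4-N6, drawn single in the reactant, gains double-bond character. The formal charges on N1 and N3 are gone from the drawing of the product.

One level serves throughout, B3LYP-D3(BJ)/def2-SVP, and the energies are electronic; nothing was optimised in a solvent model: the gas-phase geometries are kept, and the energy in such a model is computed on them as they are; a barrier is counted from the reactant at its lowest located minimum. From the gas phase to a conductor-like polarizable continuum model of acetonitrile this step's barrier goes from 20.9 kcal/mol to 19.4 kcal/mol; that makes a shift of -1.5 kcal/mol. Looking at all 414 counted steps of this class, the same change of medium shifts the barrier by -1.2 kcal/mol in the median, and by -1.8 kcal/mol to -0.5 kcal/mol in eight of ten; this step, itself counted, lies within that span. With a further step of the class in view, take 1.2 kcal/mol off its barrier in the gas phase to estimate the one in the conductor-like model of acetonitrile, plus or minus 0.7 kcal/mol (so far does the span reach from its median); no error of a continuum model is in that margin, only the spread of the shift; with 0.7 kcal/mol of margin on 1.2 kcal/mol, eight cases of ten share the sign of the shift, while its size runs from -1.8 kcal/mol to -0.5 kcal/mol. This step's barrier by the rule is 20.9 kcal/mol less 1.2 kcal/mol, which is 19.7 kcal/mol; computed in the conductor-like model of acetonitrile, the barrier is 19.4 kcal/mol, a distance of 0.3 kcal/mol, inside the margin; without the 1.2 kcal/mol of the rule the gap is 1.5 kcal/mol.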